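A: The step is `Cc1cc[c:2]([C:4](=[O:9])[N-:5][N+:1](C)(C)C)cc1>>Cc1cc[c:2]([N:5]=[C:4]=[O:9])cc1.C[N:1](C)C`, and the bonds in question are C2-N5, which forms, C2-C4, which breaks, and N5-N1, which breaks as well. In the same step, C4-N5 rises to a double bond.

B: Read the left side for me.

A: The ring carbon C2 carries the carbonyl carbon C4, which holds O9 and N5. N5 has a formal minus charge and is bonded to N1, which has a formal plus charge and three methyl groups. On the right, C2 is bonded to N5, and the chain runs on from N5 to C4 to O9 with two double bonds. N1 stands in a separate molecule with its three methyl groups.

B: What is the step called?

A: The step drawn here, read from left to right, is a Curtius-type rearrangement of an N-acyl aminimide, the carbon group passing from the acyl carbon to nitrogen as the tertiary amine leaves.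

B: Then what is open? How high is the saddle point, and is that height one number or several? How far does it move with the method and with the surroundings? And where does the step end in energy?

A: Take one convention for a start: what follows is electronic energy at ωB97M-V/def2-TZVP on geometries from B3LYP-D3(BJ)/def2-SVP in the gas phase wherever nothing else is named, with each barrier counted from the minimum at the reactant end of the path. For this rearrangement, the calculation finds a 37.9 kcal/mol barrier in electronic energy above the minimum at the reactant end of the path at ωB97M-V/def2-TZVP//B3LYP-D3(BJ)/def2-SVP in the gas phase.

B: And other levels on the same geometries?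

A: On the geometries optimised at B3LYP-D3(BJ)/def2-SVP, the saddle point's and those of the minima on both sides, the barrier in electronic energy above the minimum at the reactant end of the path in the gas phase comes to 34.2 kcal/mol at B3LYP-D3(BJ)/def2-SVP, 32.6 kcal/mol at B3LYP-D3(BJ)/6-31G(d), 31.1 kcal/mol at B3LYP-D3(BJ)/def2-TZVP, 39.8 kcal/mol at M06-2X/6-31G(d) and 37.9 kcal/mol at ωB97M-V/def2-TZVP.

B: Take them one at a time, against the level that made the geometries.

A: In electronic energy in the gas phase, the change from B3LYP-D3(BJ)/def2-SVP to B3LYP-D3(BJ)/6-31G(d)//B3LYP-D3(BJ)/def2-SVP lowers the barrier, counted from the minimum at the reactant end of the path, by 1.6 kcal/mol. Next, in electronic energy in the gas phase, the change from B3LYP-D3(BJ)/def2-SVP to B3LYP-D3(BJ)/def2-TZVP//B3LYP-D3(BJ)/def2-SVP lowers the barrier, counted from the minimum at the reactant end of the path, by 3.1 kcal/mol. For the third comparison, in electronic energy in the gas phase, the change from B3LYP-D3(BJ)/def2-SVP to M06-2X/6-31G(d)//B3LYP-D3(BJ)/def2-SVP raises the barrier, counted from the minimum at the reactant end of the path, by 5.6 kcal/mol.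

B: What about a continuum around the molecule?

A: There are two solvents, with two continuum models each. Take the first solvent: going from the gas phase to a conductor-like polarizable continuum model of toluene at B3LYP-D3(BJ)/def2-SVP, in electronic energy, raises the barrier, counted from the minimum at the reactant end of the path, by 2.3 kcal/mol. With its other model, going from the gas phase to the SMD (solvation model based on density) continuum model of toluene at B3LYP-D3(BJ)/def2-SVP, in electronic energy, raises the barrier, counted from the minimum at the reactant end of the path, by 1.7 kcal/mol.

B: And the second solvent?

A: Going from the gas phase to a conductor-like polarizable continuum model of acetonitrile at B3LYP-D3(BJ)/def2-SVP, in electronic energy, raises the barrier, counted from the minimum at the reactant end of the path, by 4.3 kcal/mol. With its other model, going from the gas phase to the SMD (solvation model based on density) continuum model of acetonitrile at B3LYP-D3(BJ)/def2-SVP, in electronic energy, raises the barrier, counted from the minimum at the reactant end of the path, by 4.3 kcal/mol.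

B: Where does the step lead, then?

A: The step has a reaction energy in electronic energy between the minima at the two ends of the path at B3LYP-D3(BJ)/def2-SVP in the gas phase that comes to -27.4 kcal/mol. It also has a reaction energy in electronic energy between the minima at the two ends of the path at ωB97M-V/def2-TZVP//B3LYP-D3(BJ)/def2-SVP in the gas phase that comes to -22.7 kcal/mol.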